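A: What can be said about this barrier before anything is computed for this molecule? I propose that we read the drawings, note the bonds that change, and then ask what related rearrangements cost.

B: Then start with the drawings.

A: The reactant is `C=[CH:6][C:3](C)([CH:9]=[O:4])[NH:2]C`. C3 carries four different neighbours: a methyl group, the vinyl carbon C6, the aldehyde carbon C9 and the nitrogen N2, which holds H2 and a methyl group of its own. The product is `C=[CH:6][CH:9]([OH:4])/[C:3](C)=[N:2]/C`.

B: So which bonds are made and which are given up?

A: C3-C6 breaks and C9-C6 forms, so the vinyl group moves from C3 to the neighbouring carbon. N2-H2 breaks and O4-H2 forms, so the hydrogen goes from nitrogen to oxygen. C3-N2 rises to a double bond, and C9-O4 drops to a single bond. Two bonds form and two break.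

B: And the reacting atoms, how are they arranged at the saddle point?

A: They form a ring of six atoms there.

B: Before the comparison, how high is the climb for this molecule itself?

A: A convention is needed at this point: unless something else is named, an energy here is an electronic energy at ωB97M-V/def2-TZVP on geometries from B3LYP-D3(BJ)/def2-SVP in the gas phase, and a barrier is counted from the minimum at the reactant end of the path. With it, the calculation finds a 35.9 kcal/mol barrier in electronic energy above the minimum at the reactant end of the path at ωB97M-V/def2-TZVP//B3LYP-D3(BJ)/def2-SVP in the gas phase.

B: And between the two ends?

A: The path comes with a reaction energy of -2.1 kcal/mol in electronic energy between the minima at the two ends of the path at ωB97M-V/def2-TZVP//B3LYP-D3(BJ)/def2-SVP in the gas phase.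

B: Now your proposal. What makes a set of reactions one class here, and how many were counted?

A: Both points have a fixed wording. The class is defined by the bonds that form, break and change their bond order (C9-C6 and O4-H2 form, C3-C6 and N2-H2 break, and C3-N2 and C9-O4 change their bond order), by one reactant molecule and by the RGD1 data set, computed anew at B3LYP-D3(BJ)/def2-SVP; nothing else is shared by rule. The numbers of the class are counted over 47 of the reactions of this class from the RGD1 data set that we have computed anew, each with a path of our own that joins its two ends.

B: What is the anchor?

A: The set has a median barrier of the class of 69.4 kcal/mol in electronic energy above the minimum at the reactant end of the path.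

B: What does that give for our molecule, if it is kept out of the count?

A: Here the class card's estimate of 69.5 kcal/mol for the barrier in electronic energy above the minimum at the reactant end of the path at ωB97M-V/def2-TZVP//B3LYP-D3(BJ)/def2-SVP in the gas phase, made without this reaction, came out 33.6 kcal/mol too high.

B: How does this way of estimating do over the whole set?

A: The test by leaving out gives a mean absolute error of 12.1 kcal/mol for the card's own estimate of the barrier in electronic energy (the median of the other members), each member left out in turn.

B: Then the lengths. Begin with the two carbon-carbon bonds.

A: For the new one, the class card's estimate of 1.99 Å for C9-C6 at the transition state, made without this reaction, came out 0.13 Å too long, and the optimised saddle point has C9-C6 at 1.86 Å at the transition state. For the old one, the class card's estimate of 2.39 Å for C3-C6 at the transition state, made without this reaction, came out 0.32 Å too long, beside C3-C6 at 2.07 Å at the transition state.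

B: Where does the upper end of the set lie for these two bonds?

A: It has a 90th-percentile C9-C6 length of 2.19 Å at the transition states of the class and a 90th-percentile C3-C6 length of 2.52 Å.

B: And the hydrogen?

A: On the oxygen side, the class card's estimate of 1.57 Å for O4-H2 at the transition state, made without this reaction, came out 0.41 Å too short; the computed structure has O4-H2 at 1.98 Å at the transition state, and the set shows a 90th-percentile O4-H2 length of 1.73 Å at the transition states of the class. On the nitrogen side, the class card's estimate of 1.08 Å for N2-H2 at the transition state, made without this reaction, came out 0.05 Å too long, with N2-H2 at 1.03 Å at the transition state in this saddle point and a 10th-percentile N2-H2 length of 1.05 Å at the transition states of the class.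

B: How far has the migration come against the hydrogen transfer, counted in bond orders?

A: A definition comes with that: by bond order is meant the Wiberg bond order in the IAO basis, at B3LYP-D3(BJ)/def2-SVP. By that count, C3-C6 is further along than C9-C6 at the transition state, and C9-C6 is further along than O4-H2 at the transition state.

B: And the two bonds to H2 against one another?

A: There N2-H2 and O4-H2 are about equally far along at the transition state.

B: Where on the path does the saddle point lie?

A: By the calculation, the transition state is early.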